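Student: Two ketenes end up as one four-membered ring here, so which bonds change, and how high is the barrier?

Tutor: Let us begin with the drawing: `O=[C:1]=[CH:3]Cl.O=[C:4]=[CH:9]C(F)(F)F>>O=[C:1]1[C@H:3](Cl)[C:4](=O)[C@H:9]1C(F)(F)F`. On the left stand the two ketenes. In `O=[C:1]=[CH:3]Cl`, C1 carries the oxygen and is double-bonded to C3, and C3 bears a chlorine and a hydrogen. In `O=[C:4]=[CH:9]C(F)(F)F`, C4 carries the oxygen and is double-bonded to C9, and C9 bears a trifluoromethyl group and a hydrogen. The chlorine thus stands directly on a reacting carbon. The three fluorines sit on the carbon attached to C9, and none of them is on a reacting atom itself.

Now look at the right-hand side. The product is a four-membered ring of carbon atoms, and going round it we meet C1, C3, C4 and C9 in that sequence. This ring is a dione: C1 and C4 each keep their oxygen as a carbonyl group, and each of them lies between C3 and C9. The chlorine stays on C3, the trifluoromethyl group stays on C9, and each of these two carbons keeps its hydrogen. Both are drawn as stereocentres.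

What has to happen to get there? C3 of the chlorine-bearing ketene is joined to C4 of the other ketene, so C3-C4 is a new bond. C9 is joined to C1, so C1-C9 is a new bond as well. In each new bond a carbon bearing oxygen meets a carbon bearing the substituent. C3-C1 drops to a single bond, and C9-C4 drops to a single bond. Both carbon-oxygen double bonds stay as drawn, no hydrogen moves, and every atom of the two ketenes ends up in the product. How high is the pass that leads from the two partners to this ring?

No structure was relaxed in a solvent: each number there rests on single points at the gas-phase geometries and is set against the gas phase; energies are electronic, at B3LYP-D3(BJ)/def2-SVP, the barrier counted from the complex of the two partners; 0.5 kcal/mol or less counts as about the same. The step has a barrier of 21.2 kcal/mol in the gas phase. In the conductor-like model acetonitrile lowers the barrier by 8.1 kcal/mol and toluene lowers it by 4.3 kcal/mol. In SMD acetonitrile lowers the barrier by 8.2 kcal/mol and toluene lowers it by 3.8 kcal/mol. Which of the two continuum models is used, the conductor-like one or SMD, moves the barrier by no more than 0.5 kcal/mol for either solvent. By charge is meant the IAO charge. The labelled atoms are the carbons C1 and C4, which bear the oxygens, together with C3, which bears the chlorine, and C9, which bears the trifluoromethyl group; at them C3-C4 and C1-C9 form, C3-C1 drops to a single bond and C9-C4 drops to a single bond. At the transition state the labelled atoms bear 0.20 e less charge, signs aside, than at the reactant end of the path. Take 100 steps computed alike whose labelled atoms bear over 0.10 e less charge, signs aside, at the transition state: acetonitrile in the conductor-like model lowers the barrier in 31 of them, leaves it about the same in 35 and raises it in 34; this step is among the 31 with the lower barrier; in SMD acetonitrile lowers this step's barrier.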